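As drawn, the diene `C[C:9]1=[CH:3]C[CH:7]=[CH:2]1` is a five-membered ring whose conjugated carbons run C3, C9, C2, C7. A methyl group sits on C9, next to the terminus C3, and a methylene group links C3 and C7. The alkene `N#C[CH:1]=[CH2:4]` carries a cyano group on C1, while C4 is a plain methylene end. In the product `C[C:9]1=[CH:2][C@@H:7]2C[C@H:3]1[CH2:4][C@@H:1]2C#N` the bonds C3-C4 and C7-C1 are new bonds. C3-C9, C2-C7 and C4-C1 each drop to a single bond, and C9-C2 rises to a double bond. The reacting atoms form a ring of six at the saddle point, in the endo shape.

The forecaster reasoned that the ring fixes the diene in its reactive arrangement, so that no conformational cost should be paid. It thought that the methyl group would make the diene a somewhat better partner. The forecaster judged a single cyano group to be a limited activator, so the barrier was expected to be neither very small nor forbidding. For the reaction energy, the forecaster argued that two pi bonds would be exchanged for two sigma bonds in a bicyclic frame, and that the step should release a good deal of energy.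

A convention comes before any value: energies are given in electronic energy at ωB97M-V/def2-TZVP//B3LYP-D3(BJ)/def2-SVP in the gas phase, unless something else is named, and a barrier is counted from the separated molecules. For this saddle point the calculation yields a barrier of 13.3 kcal/mol in electronic energy above the separated molecules at ωB97M-V/def2-TZVP//B3LYP-D3(BJ)/def2-SVP in the gas phase. The blind forecast of 17.0 kcal/mol for the barrier in electronic energy above the separated molecules at ωB97M-V/def2-TZVP//B3LYP-D3(BJ)/def2-SVP in the gas phase lies 3.7 kcal/mol over the calculated value. The other side of the step is described by a reaction energy in electronic energy between the separate, relaxed molecules of the two sides at ωB97M-V/def2-TZVP//B3LYP-D3(BJ)/def2-SVP in the gas phase that comes to -32.9 kcal/mol. On that quantity, the blind forecast of -29.0 kcal/mol for the reaction energy in electronic energy between the separate, relaxed molecules of the two sides at ωB97M-V/def2-TZVP//B3LYP-D3(BJ)/def2-SVP in the gas phase lies 3.9 kcal/mol over the calculated value.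

The same saddle point can be quoted in other kinds of energy. Zero-point energy is the vibrational energy that a molecule keeps even in its lowest vibrational state. Including it leads to a barrier of 15.2 kcal/mol in electronic energy with zero-point energy above the separated molecules at ωB97M-V/def2-TZVP//B3LYP-D3(BJ)/def2-SVP in the gas phase. The thermal terms then produce a barrier of 14.5 kcal/mol in enthalpy above the separated molecules at ωB97M-V/def2-TZVP//B3LYP-D3(BJ)/def2-SVP in the gas phase. The harmonic treatment results in a barrier of 27.6 kcal/mol in free energy (harmonic, 1 atm) above the separated molecules at ωB97M-V/def2-TZVP//B3LYP-D3(BJ)/def2-SVP in the gas phase. With the low modes handled separately, one obtains a barrier of 28.1 kcal/mol in free energy (low modes after Grimme, 1 atm) above the separated molecules at ωB97M-V/def2-TZVP//B3LYP-D3(BJ)/def2-SVP in the gas phase. A change of standard state leaves a barrier of 26.2 kcal/mol in free energy (low modes after Grimme, 1 M) above the separated molecules at ωB97M-V/def2-TZVP//B3LYP-D3(BJ)/def2-SVP in the gas phase.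

Next comes the level of theory: keeping the structures of the saddle point and of the minima on both sides as B3LYP-D3(BJ)/def2-SVP gave them, the barrier in electronic energy above the separated molecules in the gas phase is 8.0 kcal/mol at B3LYP-D3(BJ)/def2-SVP, 9.8 kcal/mol at M06-2X/6-31G(d), 12.8 kcal/mol at M06-2X/def2-TZVP, 5.3 kcal/mol at PBE0-D3(BJ)/def2-SVP and 13.3 kcal/mol at ωB97M-V/def2-TZVP. Continuum media come at the end of the survey. Going from the gas phase to the SMD (solvation model based on density) continuum model of toluene at B3LYP-D3(BJ)/def2-SVP, in electronic energy, moves the barrier, counted from the separated molecules, by 0.5 kcal/mol, which counts as about the same. Going from the gas phase to the SMD (solvation model based on density) continuum model of acetonitrile at B3LYP-D3(BJ)/def2-SVP, in electronic energy, moves the barrier, counted from the separated molecules, by 0.3 kcal/mol, which counts as about the same.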